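When I plan a cycloaddition, I start by looking at what sits on each reacting carbon. In `CC[C:7]#[N+:2][CH2-:8]`, C7 carries an ethyl group and is joined to N2, which has the formal positive charge. The other side of N2 holds C8, a methylene end with two hydrogens and the formal negative charge. The second molecule, `C1C[CH:3]=[CH:4]O1`, has its double bond between C3 and C4. C4 carries the ring oxygen, and C3 carries a ring methylene. Each of these two carbons has one hydrogen.

Two new carbon-carbon bonds must close, and the ends can pair up in two ways. Path 2 joins C7 to C4 and C8 to C3: `CC[C:7]#[N+:2][CH2-:8].C1C[CH:3]=[CH:4]O1>>CC[C:7]1=[N:2][CH2:8][C@H:3]2CCO[C@@H:4]12`. Path 1 joins C7 to C3 and C8 to C4: `CC[C:7]#[N+:2][CH2-:8].C1C[CH:3]=[CH:4]O1>>CC[C:7]1=[N:2][CH2:8][C@@H:4]2OCC[C@H:3]12`. On both paths the C3-C4 bond drops to a single bond, and the C7-N2 triple bond drops to a double bond. Each product has two five-membered rings sharing one bond. For anyone drawing the product, the question is which neighbour the ethyl-bearing carbon gets: the oxygen-bearing carbon on path 2, or the other ring carbon on path 1.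

The forecaster reasoned that the ring oxygen would push electron density onto C3. It reasoned that C4 would be left comparatively positive. The forecaster thought that C8 would be the nucleophilic end of the other molecule, probably mistakenly, since in a simple nitrile ylide that end is usually the nitrile carbon, here C7. On that premise, it thought that C7 would act as an electrophilic center. The forecaster reasoned that path 1 would pair C3 with C7 and C8 with C4 to match these assumed polarities. It argued that path 2 would reverse both matches. It thought that path 1 would keep C7 and its ethyl group away from the ring oxygen. The forecaster expected that path 1 would have the lower barrier.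

The setting, unless another is named: electronic energy, ωB97M-V/def2-TZVP//B3LYP-D3(BJ)/def2-SVP, the gas phase, with a barrier measured from the separated molecules. The blind forecast that path 1 would have the lower barrier does not hold: the barrier in electronic energy above the separated molecules at ωB97M-V/def2-TZVP//B3LYP-D3(BJ)/def2-SVP in the gas phase on path 1, 9.2 kcal/mol, and that on path 2, 8.3 kcal/mol, are about the same.

How far apart are the reacting carbons at each transition state? The bond orders are of Wiberg's kind, in the IAO basis and the charges are IAO charges, at B3LYP-D3(BJ)/def2-SVP. The optimised structure on path 2 has 2.40 Å for C7-C4 and 2.53 Å for C8-C3 at the transition state of path 2. C7-C4 and C8-C3 are about equally far along at the transition state of path 2. Path 1 shows 2.43 Å for C7-C3 and 2.48 Å for C8-C4 at the transition state of path 1. At the transition state of path 1, C8-C4 and C7-C3 are about equally far along. As for the position along the reaction, the transition state is early in both paths.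

With both geometries in view, the two barriers can go side by side: the barrier in electronic energy above the separated molecules at ωB97M-V/def2-TZVP//B3LYP-D3(BJ)/def2-SVP in the gas phase of path 2 and that of path 1 lie 0.9 kcal/mol apart, which counts as about the same. Path 2 and path 1 lie too close to name a winner.

What charges do the reacting carbons carry at these two transition states? Start with the carbon bearing the ethyl group. The charge on C7 at the transition state of path 1, 0.04 e, and that at the transition state of path 2, 0.03 e, are about the same. For the methylene end, the calculation has C8 with a charge of -0.25 e at the transition state of path 2 and C8 with a charge of -0.27 e at the transition state of path 1. The two ring carbons on path 2 show C4 with a charge of 0.05 e at the transition state of path 2 and C3 with a charge of -0.25 e. The same two carbons on path 1 show C4 with a charge of 0.02 e at the transition state of path 1 and C3 with a charge of -0.22 e.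

Beyond the transition states, each path ends at its own product, `CCC1=NC[C@H]2CCO[C@@H]12` on path 2 and `CCC1=NC[C@@H]2OCC[C@H]12` on path 1. The reaction energy in electronic energy between the separate, relaxed molecules of the two sides at ωB97M-V/def2-TZVP//B3LYP-D3(BJ)/def2-SVP in the gas phase on path 1, -78.8 kcal/mol, and that on path 2, -78.1 kcal/mol, are about the same. Last come the barriers from the method that produced the geometries: the barrier in electronic energy above the separated molecules at B3LYP-D3(BJ)/def2-SVP in the gas phase on path 1, 5.8 kcal/mol, and that on path 2, 5.2 kcal/mol, are about the same.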